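`CN(C)C(=O)[C:7]1=[CH:9][C@H:5]2[CH:11]=[CH:3][C@@H:1]1[CH2:8][CH2:10]2`

The dimethylamide group sits on C7: its carbonyl carbon is bonded directly to C7, and its nitrogen carries two methyl groups. C7 is doubly bonded to C9 and singly bonded to the bridgehead carbon C1. The other bridgehead, C5, is bonded to C9, so C9 stands between C7 and C5 on that side of the molecule. A second double bond joins C3 and C11; C3 is bonded to C1, and C11 to C5. The third link between the bridgeheads is saturated: C8 hangs on C1, C10 hangs on C5, and C8 and C10 are bonded to each other. Each bridgehead carries one hydrogen and stands between the two alkene units and the saturated bridge. Apart from hydrogen, no substituent sits on C1, C5, C8 or C10.

The step as drawn is `CN(C)C(=O)[C:7]1=[CH:9][C@H:5]2[CH:11]=[CH:3][C@@H:1]1[CH2:8][CH2:10]2>>CN(C)C(=O)[c:7]1[cH:9][cH:5][cH:11][cH:3][cH:1]1.[CH2:8]=[CH2:10]`. As drawn, from left to right, this step is a retro-Diels-Alder loss of an alkene from a bicyclooctadiene to an arene. Two bonds break, C1-C8 and C5-C10, and C8-C10 rises to a double bond, which gives ethylene. The atoms C1, C3, C11, C5, C9 and C7 stay in one ring, and on the right of the arrow that ring is the arene of the amide, with the dimethylamide group still on C7.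

From these structures one would expect the gain of the arene ring to lower the barrier. The forecaster reasoned that both single bonds would have to stretch before that gain was felt, and that this stretching would fix the height of the climb. The dimethylamide group was thought to perturb that height only slightly. Loosening either bond should spread delocalized character over the ring carbons, since both bridgeheads sit between the two alkene units. The forecaster argued that loosening C5-C10 would place radical or charge character on C5, C7 and C3, where the carbonyl group could stabilize it at C7. Loosening C1-C8 would place it on C1, C9 and C11, out of direct conjugation with the carbonyl group. C5-C10 was therefore expected to change before C1-C8. At the transition state both bonds should have reached intermediate lengths, and the concerted shift of the pi system should keep that point central on the coordinate. A single passage in one stage was expected, with no intermediate and no hidden plateau.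

Now the path itself, from the reactant end to the product end. The level is B3LYP-D3(BJ)/def2-SVP in the gas phase and the energies are given in electronic energy, unless something else is named; a barrier is counted from the minimum at the reactant end of the path. By bond order is meant the Wiberg bond order in the IAO basis, by charge the IAO charge. Three questions go along with the path: how high its summit stands, where that summit lies, and how the two breaking bonds compare. What there is to look at in the molecule is the distance between each bridgehead and its bridge carbon, and how much of each bond remains. A place on the climb gives a first view of both. At 27% of the stretch of the path in which the bonds change the electronic energy at B3LYP-D3(BJ)/def2-SVP in the gas phase is 23.3 kcal/mol above the minimum at the reactant end of the path, with C5-C10 at 1.98 Å (bond order 0.68), C1-C8 at 1.89 Å (0.71).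

The next place to look at is the summit, the transition state. How high does it stand? The calculation gives a barrier in electronic energy above the minimum at the reactant end of the path at B3LYP-D3(BJ)/def2-SVP in the gas phase that comes to 28.1 kcal/mol. Beside it stands a barrier in electronic energy above the minimum at the reactant end of the path at ωB97M-V/def2-TZVP//B3LYP-D3(BJ)/def2-SVP in the gas phase that comes to 34.4 kcal/mol. The blind forecast of 42.0 kcal/mol for the barrier in electronic energy above the minimum at the reactant end of the path at B3LYP-D3(BJ)/def2-SVP in the gas phase came out 13.9 kcal/mol too high.

Where on the stretch does this summit lie? The transition state comes at 44% of the stretch of the path in which the bonds change. The blind forecast that the transition state would be central holds: judged by how far the bond changes have come, the transition state is central.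

And how do the two breaking bonds compare at that point? C5-C10 and C1-C8 are about equally far along at the transition state. C5-C10 is half changed at 43% of the stretch of the path in which the bonds change, and C1-C8 is half changed at 45% of that stretch. On the sequence of these two bonds, the blind forecast that C5-C10 would change before C1-C8 along the path stays open: the calculation does not settle it.

Just past the summit the same pair of bonds is again the thing to look at. At 49% of the stretch of the path in which the bonds change the electronic energy at B3LYP-D3(BJ)/def2-SVP in the gas phase is 27.8 kcal/mol above the minimum at the reactant end of the path, with C5-C10 at 2.17 Å (bond order 0.40), C1-C8 at 2.11 Å (0.42). The point at 49% of that stretch is not the path's end: its energy stands 33.0 kcal/mol above the minimum at the product end of the path. The calculation assigns the step a -5.2 kcal/mol reaction energy in electronic energy between the minima at the two ends of the path at B3LYP-D3(BJ)/def2-SVP in the gas phase.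

Do the bonds change in one sweep or in separate stages along the path? The blind forecast that the path would run in one stage holds: along the path the bonds change in one stage.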